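What happens when `Brc1ccoc1` meets `CO/C=C/C#N`, and how high is the barrier on each way the two can join? Let us begin with what the drawings themselves tell you. Here is the five-membered ring with its labels: `Br[c:7]1[cH:9][cH:8]o[cH:6]1`. The ring oxygen is bonded to C6 and to C8, and these two carbons are the ends that will react. Bromine sits on C7, right next to C6, whereas C8 has C9 as its neighbour, and C9 carries a hydrogen. Now the alkene, again with labels: `CO/[CH:4]=[CH:2]/C#N`. The methoxy group sits on C4 and the cyano group on C2.

The ring offers two ends and the alkene offers two carbons, so they can be paired in two ways. In the para paths, C8-C2 and C6-C4 form. In the meta paths, C8-C4 and C6-C2 form. In both pairings C9-C7 rises to a double bond, and C6-C7, C8-C9 and the alkene's carbon-carbon bond drop to single bonds, while the ring oxygen stays bonded to C6 and C8. At the transition state the reacting atoms form a ring of six atoms. Each pairing can go by two names, endo or exo, and that gives four paths. The para products are drawn as `CO[C@H]1[C@H](C#N)[C@@H]2C=C(Br)[C@H]1O2` (endo) and `CO[C@@H]1[C@@H](C#N)[C@@H]2C=C(Br)[C@H]1O2` (exo), the meta products as `CO[C@@H]1[C@@H](C#N)[C@@H]2O[C@H]1C=C2Br` (endo) and `CO[C@@H]1[C@@H](C#N)[C@H]2O[C@@H]1C=C2Br` (exo).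

From these groups one would expect the cyano group to make C4 the more reactive alkene carbon. The forecaster reasoned that the bromine on C7 would raise the part of C6 in the reactive orbital. It reasoned that pairing C6 with C4 would give the para paths the lower barriers in both the endo and the exo pair. The forecaster expected that each endo path would lie below its exo partner because the cyano group should gain a stabilizing overlap with the diene. It judged that the para or meta choice would count for more than the endo or exo choice.

The level is ωB97M-V/def2-TZVP//B3LYP-D3(BJ)/def2-SVP in the gas phase and the energies are given in electronic energy, unless something else is named; a barrier is counted from the separated molecules. On the sequence of the four barriers, the blind forecast that the barriers would rise in the order the endo para path, the exo para path, the endo meta path and the exo meta path does not hold: in rising order of the barrier in electronic energy above the separated molecules at ωB97M-V/def2-TZVP//B3LYP-D3(BJ)/def2-SVP in the gas phase: the exo para path, 24.6 kcal/mol; the exo meta path, 26.3 kcal/mol, and the endo para path, 26.4 kcal/mol, about the same; the endo meta path, 28.1 kcal/mol.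

To look inside the transition states we need two terms: by bond order is meant the Wiberg bond order in the IAO basis, by charge the IAO charge, at B3LYP-D3(BJ)/def2-SVP. The forming bonds are the place to start, with the endo para path. C6-C4 at the transition state of the endo para path, 1.92 Å, is shorter than C8-C2, 2.27 Å, and at the transition state of the endo para path, C6-C4 is further along than C8-C2. Its exo partner comes next. C6-C4 at the transition state of the exo para path, 2.06 Å, is shorter than C8-C2, 2.16 Å. Now the two meta paths, with their other pairing of atoms. C6-C2 at the transition state of the endo meta path, 2.22 Å, is longer than C8-C4, 1.96 Å, and C6-C2 at the transition state of the exo meta path, 2.17 Å, is longer than C8-C4, 1.99 Å. On where each saddle point stands along its path, the transition state is central in all four paths.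

Now compare the two exo paths directly: the barrier in electronic energy above the separated molecules at ωB97M-V/def2-TZVP//B3LYP-D3(BJ)/def2-SVP in the gas phase of the exo meta path lies 1.7 kcal/mol above that of the exo para path. The exo para path is favoured over the exo meta path, of the paths computed. The four paths span a range of 3.5 kcal/mol between the lowest and the highest value of the barrier in electronic energy above the separated molecules at ωB97M-V/def2-TZVP//B3LYP-D3(BJ)/def2-SVP in the gas phase in the series. On the product side, in rising order of the reaction energy in electronic energy between the separate, relaxed molecules of the two sides at ωB97M-V/def2-TZVP//B3LYP-D3(BJ)/def2-SVP in the gas phase: the endo para path, -10.0 kcal/mol, and the exo meta path, -10.0 kcal/mol, and the exo para path, -9.5 kcal/mol, and the endo meta path, -9.4 kcal/mol, about the same.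

That leaves the two ring ends at the saddle point, and we can take their charges one at a time. In rising order of the charge on C8 at the transition state: the endo meta path, 0.05 e, and the exo meta path, 0.05 e, about the same; the endo para path, 0.08 e, and the exo para path, 0.09 e, about the same. At the other end of the ring, in rising order of the charge on C6 at the transition state: the exo para path, 0.01 e; the endo para path, 0.04 e; the endo meta path, 0.07 e, and the exo meta path, 0.08 e, about the same. Does the charge on C6 go along with the barrier in these four paths?

Among the four paths, in every pair that differs in both, the lower barrier in electronic energy above the separated molecules at ωB97M-V/def2-TZVP//B3LYP-D3(BJ)/def2-SVP in the gas phase goes with the less positive charge on C6 at the transition state; in one further pair the barrier differs though that charge does not.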